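Question: for the cycloaddition `[CH:3]#[N+:9][NH-:8].COC(=O)[C:7](CO)=[CH2:2]>>COC(=O)[C@@:7]1(CO)[CH:3]=[N:9][NH:8][CH2:2]1`, follow the changing bonds along the computed path and state where the transition state lies and how high it is.

The reacting atoms form a ring of five: C3, N9 and N8 from `[CH:3]#[N+:9][NH-:8]`, and C7 and C2 from `COC(=O)[C:7](CO)=[CH2:2]`. In the three-atom partner, C3 is a terminal carbon with one hydrogen, N9 carries the formal positive charge, and N8 is the terminal nitrogen with one hydrogen and the formal negative charge. In the alkene partner, C7 bears both the methyl ester group and the hydroxymethyl group, while C2 is the unsubstituted methylene end. Two bonds form. C3-C7 forms at the substituted alkene carbon, and N8-C2 forms at the methylene end. Within the ring, C3-N9 drops to a double bond as drawn, and C7-C2 drops to a single bond. The product `COC(=O)[C@@:7]1(CO)[CH:3]=[N:9][NH:8][CH2:2]1` is a five-membered ring in which C7 has become a quaternary stereocentre, and both formal charges have gone.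

Three things are open. How do the two new bonds stand at the start and at the end of the stretch in which the bonds change? Does the change run in a single sweep or in separate stages? Where along this stretch does the transition state lie, and how high is it?

Two conventions are needed for what comes next. For the bonds, charges are IAO charges and bond orders are Wiberg bond orders in the IAO basis. For the energies, what follows is electronic energy at B3LYP-D3(BJ)/def2-SVP in the gas phase wherever nothing else is named, with each barrier counted from the complex of the two partners.

Look at the reactant end and at the two gaps across which the partners must join. In the calculation, 1% into the stretch of the path in which the bonds change, the electronic energy at B3LYP-D3(BJ)/def2-SVP in the gas phase stands at 6.3 kcal/mol above the complex of the two partners; C3-C7 is 2.80 Å long (bond order 0.04), N8-C2 is 2.70 Å long (0.07).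

The next thing to ask is how the change is shaped between the two ends. The computed path shows that along the path the bonds change in one stage. Each forming bond has its own midpoint on the stretch: C3-C7 reaches half of its change at 59% of the stretch of the path in which the bonds change, and N8-C2 reaches half of its change at 54% of that stretch.

Now the position of the saddle point. On this path the transition state comes at 38% of that stretch. In terms of the bonds, judged by how far the bond changes have come, the transition state is early.

How high is the top? The climb to the saddle point comes out as a 10.6 kcal/mol barrier in electronic energy above the complex of the two partners at B3LYP-D3(BJ)/def2-SVP in the gas phase. A single-point energy on the same geometries yields a 10.4 kcal/mol barrier in electronic energy above the complex of the two partners at ωB97M-V/def2-TZVP//B3LYP-D3(BJ)/def2-SVP in the gas phase.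

What remains is the product end, where the same two contacts, C3-C7 and N8-C2, are the things to inspect in the closing ring. There, 98% into the stretch of the path in which the bonds change, the electronic energy at B3LYP-D3(BJ)/def2-SVP in the gas phase stands at 40.4 kcal/mol below the complex of the two partners; C3-C7 is 1.66 Å long (bond order 0.88), N8-C2 is 1.59 Å long (0.93).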